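What a forecaster had for this step was limited: the structures, the bonds that change, the level and the medium, and no number of the calculation. The reaction in view is `COC(=O)[C:5](C(C)=O)=[N+:1]=[N-:4].C[C:9]#[C:2]CC#N>>COC(=O)[C@:5]1(C(C)=O)[N:1]=[N:4][C:9](C)=[C:2]1CC#N`. As drawn, from left to right, this step is a 1,3-dipolar cycloaddition of a diazo compound to an alkyne. Partner A is `COC(=O)[C:5](=[N+:1]=[N-:4])C(C)=O`, which bears N1, N4 and C5, and partner B is `C[C:9]#[C:2]CC#N`, which bears C2 and C9.

The drawing gives the connectivity. C5 carries the ester group, the acetyl group and the diazo nitrogens, C2 carries the cyanomethyl group, and C9 carries the methyl group. C5-C2 and N4-C9 are the two bonds that form, and the product ring holds five atoms: C5, N1, N4, C9 and C2. In the product, C5-N1 drops to a single bond and C2-C9 drops to a double bond.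

The forecaster reasoned that the ester and acetyl groups on C5 should delocalize the negative charge of the dipole. It thought that the dipole would be a poor nucleophile at carbon. The forecaster judged that the methyl and cyanomethyl groups would do little for the triple bond. The forecaster concluded that neither partner would be activated for the other. It expected a wide frontier-orbital gap in both directions, and it expected a barrier to match.

For the geometry, the forecaster assumed that the carbon end of the dipole would lead in the new bonding. It reasoned that C2 should be the slightly more electrophilic alkyne carbon, and it expected C5-C2 to be the shorter forming bond. It expected long forming bonds at the transition state, since a linear alkyne should be hard to bend. The forecaster concluded that a strongly exergonic reaction with bonds still far from their final lengths should have a central transition state.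

Now the calculation. On the frontier orbitals, the gap from the HOMO of partner A to the LUMO of partner B at B3LYP-D3(BJ)/def2-SVP, 7.4 eV, is larger than the gap from the HOMO of partner B to the LUMO of partner A at B3LYP-D3(BJ)/def2-SVP, 5.1 eV. Turning to energies, unless something else is named, barriers are counted from the complex of the two partners and given in free energy (low modes after Grimme, 1 M), in the gas phase, at ωB97M-V/def2-TZVP//B3LYP-D3(BJ)/def2-SVP. The climb comes out as a barrier of 29.7 kcal/mol at ωB97M-V/def2-TZVP//B3LYP-D3(BJ)/def2-SVP in the gas phase, in free energy (low modes after Grimme, 1 M), above the complex of the two partners. The blind forecast of 27.0 kcal/mol for the barrier in free energy (low modes after Grimme, 1 M) above the complex of the two partners at ωB97M-V/def2-TZVP//B3LYP-D3(BJ)/def2-SVP in the gas phase came out 2.7 kcal/mol too low. For the step as a whole, the calculation gives a -34.8 kcal/mol reaction energy at ωB97M-V/def2-TZVP//B3LYP-D3(BJ)/def2-SVP in the gas phase, in free energy (low modes after Grimme, 1 M), between the minima at the two ends of the path.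

The transition state carries a single imaginary frequency of 449i cm-1. For the new carbon-carbon bond, the optimised structure has a C5-C2 distance of 2.27 Å at the transition state. The forecast of 2.25 Å for C5-C2 came out 0.02 Å too short, which counts as a hit. The carbon-nitrogen bond that closes the ring has an N4-C9 distance of 2.14 Å. The forecast of 2.45 Å for N4-C9 came out 0.31 Å too long. The guess that C5-C2 would be the shorter forming bond does not hold: N4-C9 is the shorter one. The ring of the product has a C5-C2 distance of 1.50 Å at the product end of the path and an N4-C9 distance of 1.43 Å.

How far have the bonds come at the saddle point? For what follows, charges are IAO charges and bond orders are Wiberg bond orders in the IAO basis, at B3LYP-D3(BJ)/def2-SVP. The new bonds stand at a C5-C2 bond order of 0.28 at the transition state and an N4-C9 bond order of 0.33. The bonds of the two partners stand at a C5-N1 bond order of 1.20, a C2-C9 bond order of 2.42 and an N1-N4 bond order of 2.27. Along the path the bonds change in one stage. The pair of new bonds shows a synchronicity of 0.96 at the transition state, and at the transition state, N4-C9 and C5-C2 are about equally far along. C5-C2 has made 28% of its change in bond order at the transition state, and N4-C9 has made 31% of its change in bond order. The two forming bonds have made 29% of their change in bond order on average. The blind forecast that the transition state would be central does not hold: this is an early transition state.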